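The ring in which the bonds change is the five-membered ring on the left of this reaction: `C[C:5]1=[N:4][C:9](=O)[CH:2]=N1>>C[C:5]1([N:4]=[C:9]=O)N=[CH:2]1`. What changes in this step is this: a carbon-carbon bond forms, a carbon-carbon bond breaks, a carbon-nitrogen single bond becomes a double bond and a carbon-nitrogen double bond becomes a single bond; the class of this step holds steps that start from one molecule, taken from two public data sets and computed anew, that share one pattern of such changes with it. The sorting looks at the changing bonds and at which of them share an atom, at nothing beyond in the molecule; the members hold up to 10 non-hydrogen atoms. The reactant is an imidazolone whose ring runs through C5, N4, C9, C2 and one unlabelled nitrogen, which closes back onto C5. C5 carries a methyl group and is double-bonded to N4. N4 is singly bonded to C9, the carbonyl carbon. C2 stands next to C9, carries the ring's one hydrogen and is double-bonded to the unlabelled nitrogen, which is singly bonded to C5. C5 and C2 share that nitrogen as a neighbour, and no bond joins them in the reactant. In this step the C5-C2 bond forms and the C9-C2 bond breaks; in the same step C9-N4 rises to a double bond and C5-N4 drops to a single bond. At the saddle point C5, C2, C9 and N4 are the reacting atoms, and they form a ring of four atoms. The product is an azirine: its new three-membered ring holds C5, C2 and the unlabelled nitrogen. C5 now bears the methyl group and, through N4, an isocyanate group. C9 now bears N4 and the oxygen, each by a double bond. The two barriers are taken from the minimum at the reactant end of the path; one level serves throughout, B3LYP-D3(BJ)/def2-SVP, for geometries and harmonic frequencies too; free energies are for an ideal gas at 1 atm, 298.15 K; in this class one molecule passes through the saddle point. To the electronic barrier are added the changes in zero-point energy and thermal enthalpy and the entropy term, which is minus the temperature times the change in entropy. In free energy the barrier of this step reads 64.2 kcal/mol, in electronic energy 68.6 kcal/mol: they differ by the correction, -4.4 kcal/mol. By itself the entropy term is -1.6 kcal/mol: on one molecule's way to the saddle point, translation and nearly all rotation stay as they were. -2.2 kcal/mol is the median correction over 139 of the class's steps, and -4.0 kcal/mol to -0.6 kcal/mol holds four in five of them; the step told here lies under that range. Taking 2.2 kcal/mol off the electronic barrier of each of these steps gave the one in free energy to within 1.8 kcal/mol in at least four cases in five: the margin to keep. Checked on this step itself: 66.4 kcal/mol from the rule, 64.2 kcal/mol from the calculation, a distance of 2.2 kcal/mol, outside the margin.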